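Picture the forecaster looking at `C1N[C@@:7]1([CH:3]=[O:6])[CH2:8][OH:1]` for the first time. The forecaster thought at once of a ring of six reacting atoms. You can trace that ring yourself on the drawing. C7 is a carbon of the three-membered nitrogen ring, and it carries two groups: a formyl group, made of C3 and O6, and a hydroxymethyl group, made of C8, O1 and H1. Go round from H1 to O1, on to C8, to C7, to C3 and to O6, and you have counted six atoms.

What has to happen on that ring? The drawn products, `[OH:6]/[CH:3]=[C:7]1/CN1` and `[CH2:8]=[O:1]`, tell you. O1-H1 breaks. O6-H1 forms. C8-C7 breaks, and that releases C8 and O1 as a molecule of their own. Within that fragment O1-C8 rises to a double bond. In the other fragment C7-C3 rises to a double bond, and C3-O6 drops to a single bond.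

Now the reasoning toward the guesses. The forecaster reasoned that a hydrogen shift between two oxygens would be costly when a carbon-carbon single bond has to be cleaved in the same motion. It reasoned further that the enol product should be poorer in energy than an aldehyde. The forecaster argued that a double bond standing outside a three-membered ring would add to the cost. The neighbouring nitrogen was thought to give some help to the developing double bond, but the forecaster judged that this help would be small. The forecaster therefore expected a costly climb to products lying above the reactant. On the look of the saddle point, the forecaster concluded that it should sit toward the product side. It expected the carbon-carbon bond to be clearly extended there. It also expected the hydroxyl bond to be stretched beyond its normal length, with the hydrogen already leaning toward the carbonyl oxygen.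

Then the calculation. Start with the geometry. Where do the two breaking bonds begin? The calculation gives an O1-H1 distance of 0.97 Å at the reactant end of the path and a C8-C7 distance of 1.52 Å. At the saddle point it finds lengths of 1.13 Å for O6-H1 and 1.29 Å for O1-H1 and 2.09 Å for C8-C7 at the transition state. For the hydrogen between its two oxygens, O1-H1 at the transition state, 1.29 Å, is longer than O6-H1, 1.13 Å.

How far have the bonds changed by then? One convention is needed here: by bond order is meant the Wiberg bond order in the IAO basis, by charge the IAO charge, at B3LYP-D3(BJ)/def2-SVP. By the calculation, O6-H1 stands at 65% of its change in bond order at the transition state, and O1-H1 stands at 65% of its change in bond order. For the carbon-carbon bond, C8-C7 stands at 60% of its change in bond order. Over the whole set, the three forming and breaking bonds have made 64% of their change in bond order on average. The calculation also gives a synchronicity of 0.98 at the transition state, and the path has a single stage.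

What about the bonds that only change their order? The calculation gives an O1-C8 bond order of 1.45 at the transition state, a C7-C3 bond order of 1.38 and a C3-O6 bond order of 1.33.

Now you can ask how high the climb is. A second convention comes with that question: energies are given in electronic energy at M06-2X/def2-TZVP//B3LYP-D3(BJ)/def2-SVP in the gas phase, unless something else is named, and a barrier is counted from the minimum at the reactant end of the path. The calculation gives a 51.8 kcal/mol barrier in electronic energy above the minimum at the reactant end of the path at M06-2X/def2-TZVP//B3LYP-D3(BJ)/def2-SVP in the gas phase. For the two ends of the path it gives a reaction energy of 35.2 kcal/mol in electronic energy between the minima at the two ends of the path at M06-2X/def2-TZVP//B3LYP-D3(BJ)/def2-SVP in the gas phase.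

That leaves the guesses, taken one at a time. On the height of the climb, the blind forecast of 44.0 kcal/mol for the barrier in electronic energy above the minimum at the reactant end of the path at M06-2X/def2-TZVP//B3LYP-D3(BJ)/def2-SVP in the gas phase came out 7.8 kcal/mol too low. On the hydroxyl bond, the blind forecast of 1.25 Å for O1-H1 at the transition state came out 0.04 Å too short, which counts as a hit. On the carbon-carbon bond, the forecast of 2.15 Å for C8-C7 came out 0.06 Å too long, which counts as a hit. And on where the saddle point lies along the path, the blind forecast that the transition state would be late holds: this is a late transition state.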